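Notes on this step, from the drawing: `CC(C)(c1cc(c[c:9]c1OC[CH:6]=[CH2:8])-c1cc2c(cc(cc2)CO)cc1)C>>c1(C(C)(C)C)cc(-c2cc3c(cc(cc3)CO)cc2)c[c:9]2c1OC[CH:6][CH2:8]2`. C9 is the ring carbon with the open valence. One ring neighbour of C9 bears a hydrogen, and the other bears the oxygen of the allyl group. The tert-butyl group sits on the ring carbon beyond that oxygen-bearing carbon. The naphthyl group, with its hydroxymethyl group, sits para to the oxygen. From the oxygen, the chain runs through a methylene group to C6, which is doubly bonded to the terminal C8.

The drawing shows an attack of an aryl radical on an allyl group that closes a six-membered ring. C8-C9 forms, and no bond is drawn as breaking. C8-C6 becomes a single bond, and in the product C6 carries the open valence.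

Open questions: how far apart are C8 and C9 at the saddle, and what does the C8-C6 bond look like there? The computed structure shows C8-C9 measuring 2.31 Å in the transition state and a C8-C6 distance of 1.34 Å at the saddle. For comparison, the double bond shows C8-C6 of length 1.32 Å at the reactant end. The product has C8-C9 of length 1.51 Å at the product end of the path and a C8-C6 distance of 1.49 Å at the product end.

Now the energies: barriers count from the starting minimum, in gas-phase free energy (low modes after Grimme, 1 atm and 298 K). A neural network potential named OrbMol v2 supplied both energies and geometries. How high is the climb? This step has a barrier of 8.6 kcal/mol. And where does the step finish? The calculation assigns it a reaction energy of -36.1 kcal/mol, between the path's two minima. One initial conformer underlies the barrier. The potential approximates ωB97M-V in def2-TZVPD.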